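Which groups sit on or next to the reacting atoms can be read off the drawing: `COC(=O)[C:5]1=[CH:11][C@H:7]2[C:4](=O)[O:8][C@@H:3]1[C:2](C)=[C:10]2Br>>COC(=O)[c:5]1[cH:11][cH:7][c:10](Br)[c:2](C)[cH:3]1.O=[C:4]=[O:8]`.

The step drawn here, read from left to right, is a retro-Diels-Alder loss of carbon dioxide from the bicyclic adduct of a 2-pyrone and an alkyne.

What joins the two bridgeheads of the reactant? The bridgeheads are C7 and C3, and each carries one hydrogen. Three bridges of two atoms run between them: C11 and C5, linked by a double bond; C10 and C2, linked by a second double bond; and C4 and O8, the lactone bridge.

What sits on these bridges? C5 bears the methyl ester group and C11 bears one hydrogen. C10, next to C7, bears bromine, and C2, next to C3, bears a methyl group. C4 is a carbonyl carbon bonded to C7 and to O8, and O8 is bonded to C3.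

Which bonds break? Two do: C7-C4 and C3-O8. Both tie the lactone bridge to a bridgehead, and that bridge leaves as carbon dioxide. In the departing molecule, O8-C4 rises to a double bond.

What becomes of the carbons left behind? C5, C11, C7, C10, C2 and C3 make up a six-membered ring as drawn, and this is the ring of the benzene product. C7-C11, C7-C10, C5-C3 and C3-C2, each drawn single in the reactant, gain double-bond character. C11-C5 and C10-C2, each drawn double in the reactant, become bonds of the benzene ring.

Each barrier stands above the reactant at its lowest located minimum; barriers are told in electronic energy, at B3LYP-D3(BJ)/def2-SVP; no structure was relaxed in a solvent model: each such model acts on the gas-phase geometries as they are.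

In the gas phase this step's barrier is 15.6 kcal/mol; in a conductor-like polarizable continuum model of acetonitrile it is 15.1 kcal/mol, and the shift is -0.5 kcal/mol.

Across the 367 steps counted in this class, the shift of the barrier has -1.0 kcal/mol as its median and -1.8 kcal/mol to -0.2 kcal/mol as the span of eight in ten; this step, itself counted, lies within that span.

Should a further step of the class come up, its barrier in the gas phase less 1.0 kcal/mol stands for the one in the conductor-like model of acetonitrile; the margin that goes with the estimate is 0.8 kcal/mol, the farthest that the span runs from its median; what the margin covers is the shift's spread among the counted steps, not a model's error; at 0.8 kcal/mol the margin is over half of the median's 1.0 kcal/mol: the rule says which way the barrier shifts rather than how far.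

Taking this step as the case, 15.6 kcal/mol less 1.0 kcal/mol is 14.6 kcal/mol, beside 15.1 kcal/mol computed in the conductor-like model of acetonitrile, so that 0.5 kcal/mol lies between the two, inside the margin; with nothing taken off the gap would be the same, 0.5 kcal/mol.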